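At the reactant end of the path stand the two partners, `Fc1ccc([C:1]#[N+:8][S-:3])cc1` and `CS[CH:2]=[CH2:5]`. The step as drawn is `Fc1ccc([C:1]#[N+:8][S-:3])cc1.CS[CH:2]=[CH2:5]>>CS[C@H:2]1[S:3][N:8]=[C:1](c2ccc(F)cc2)[CH2:5]1`. The step drawn here, read from left to right, is a 1,3-dipolar cycloaddition of a nitrile sulfide to an alkene.

In the nitrile sulfide, a benzene ring with fluorine para to the side chain carries C1; C1 is triple-bonded to N8, which bears a formal positive charge, and N8 is joined to S3, which bears a formal negative charge. The chain of C1, N8 and S3 has carbon at one end and sulfur at the other. In the alkene, a methylthio group stands on C2, and C2 is double-bonded to the methylene end C5.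

Reading the drawing from left to right, two bonds form: C1-C5 joins the carbon end of the chain to the methylene end of the alkene, and S3-C2 joins the sulfur end to the carbon that bears the methylthio group. C5-C2 drops to a single bond. C1-N8 is a triple bond on the left of the drawing and a double bond on the right. The formal charges on N8 and S3 are gone from the right side, where the fluorinated ring stays on C1 and the methylthio group stays on C2. The drawn product has a five-membered ring, with one sulfur and one nitrogen among its atoms.

The drawing leaves the path itself open: its height and its shape. Barriers are counted from the complex of the two partners; unless something else is named they are given in electronic energy, in the gas phase, at B3LYP-D3(BJ)/def2-SVP. The bond orders are of Wiberg's kind, in the IAO basis.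

In the calculation, with the eye on C1 and C5 and on S3 and C2, at 26% of the stretch of the path in which the bonds change the electronic energy at B3LYP-D3(BJ)/def2-SVP in the gas phase is 11.8 kcal/mol above the complex of the two partners, with C1-C5 at 2.25 Å (bond order 0.26), S3-C2 at 3.01 Å (0.16). How high is the barrier of the step? The calculation gives a barrier in electronic energy above the complex of the two partners at B3LYP-D3(BJ)/def2-SVP in the gas phase that comes to 11.8 kcal/mol. Beside it stands a barrier in electronic energy above the complex of the two partners at ωB97M-V/def2-TZVP//B3LYP-D3(BJ)/def2-SVP in the gas phase that comes to 15.5 kcal/mol.

Where does the transition state lie? The transition state comes at 28% of the stretch of the path in which the bonds change. Judged by how far the bond changes have come, the transition state is early. How many stages does the path have? The path runs in one stage. Do the two new bonds change together or one after the other? C1-C5 is half changed at 38% of the stretch of the path in which the bonds change, and S3-C2 is half changed at 54% of that stretch.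

The same two pairs of atoms, C1 with C5 and S3 with C2, come next: at 76% of the stretch of the path in which the bonds change the electronic energy at B3LYP-D3(BJ)/def2-SVP in the gas phase is 13.7 kcal/mol below the complex of the two partners, with C1-C5 at 1.57 Å (bond order 0.93), S3-C2 at 2.45 Å (0.66). At 76% of that stretch the path is not yet at its end: the energy there lies 21.1 kcal/mol above the minimum at the product end of the path. The step has a reaction energy of -34.8 kcal/mol in electronic energy between the minima at the two ends of the path at B3LYP-D3(BJ)/def2-SVP in the gas phase. On the same geometries the more reliable ωB97M-V/def2-TZVP gives this step a reaction energy of -44.5 kcal/mol.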